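Take a look at the step on the board: `C1CC([NH2+:6][BH3-:1])C1.COC[N:3]=[CH2:7]>>C1CC([NH:6][BH2:1])C1.COC[NH:3][CH3:7]`. Seeing these structures, the forecaster thought of one concerted, cyclic motion: boron would deliver a hydride to the imine carbon, and the protonated nitrogen would hand its proton to the imine nitrogen.

Which hydrogen should move out in front? The forecaster reasoned that the hydride should lead and that the proton should lag. It reasoned that the negative charge developing on N3 should make that atom basic enough to pull the proton. Both forming bonds should still be stretched at the transition state relative to their final values. The forecaster expected H1-C7 to be shorter there than H6-N3. And the height of the climb? The forecaster reasoned that a free-energy barrier should carry the entropic cost of bringing two molecules together. What about the position of the transition state along the path? The forecaster expected it to be central.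

Now you leave the expectations and turn to the structures themselves. The step drawn here, read from left to right, is a transfer of two hydrogens from an amine borane to an imine. Partner A is `[BH3-:1][NH2+:6]C1CCC1`, which bears B1, N6, H6 and H1, and partner B is `[CH2:7]=[N:3]COC`, which bears N3 and C7.

Read the drawing with me. Partner A carries formal charges, plus on N6 and minus on B1, and N6 also bears the cyclobutyl ring of four carbons. Partner B has C7 as a methylene end, double-bonded to N3, and N3 bears the methoxymethyl group. Which bonds must change? H6-N3 and H1-C7 form, H6-N6 and B1-H1 break, and C7-N3 drops to a single bond.

Where do the forming bonds stand at the saddle point? Take the nitrogen side. The calculation sets H6-N3 at 1.02 Å at the product end of the path beside H6-N3 at 1.40 Å at the transition state. The forecast of 1.50 Å for H6-N3 turned out 0.10 Å too long, which counts as a hit. For the carbon side the computed values are H1-C7 at 1.11 Å at the product end of the path and H1-C7 at 1.43 Å at the transition state. Concerning the carbon side, the forecast of 1.45 Å for H1-C7 turned out 0.02 Å too long, which counts as a hit.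

And the two bonds that break? The reactant shows H6-N6 at 1.03 Å at the reactant end of the path and B1-H1 at 1.23 Å. The optimised saddle point has H6-N6 at 1.19 Å at the transition state and B1-H1 at 1.39 Å.

Lengths are one yardstick, and you can also ask how far each bond has come. Here by bond order is meant the Wiberg bond order in the IAO basis, by charge the IAO charge, at B3LYP-D3(BJ)/def2-SVP. The bond order of H1-C7 at the transition state, 0.42, is larger than that of H6-N3, 0.35, and the bond order of H6-N6 at the transition state, 0.54, and that of B1-H1, 0.52, are about the same. The two bonds between heavy atoms carry a C7-N3 bond order of 1.42 at the transition state and a B1-N6 bond order of 0.94. Now put each bond on its own scale. H6-N3 has made 36% of its change in bond order, and H6-N6 has made 37% of its change in bond order. At the transition state, H6-N6 and H6-N3 are about equally far along. On the other hydrogen, H1-C7 has made 44% of its change in bond order at the transition state, and B1-H1 has made 46% of its change in bond order. B1-H1 and H1-C7 are about equally far along at the transition state. Along the path the bonds change in one stage. On average the four forming and breaking bonds stand at 41% of their change in bond order at the transition state, with a synchronicity of 0.93 at the transition state. The blind forecast that the transition state would be central holds: the saddle point is central.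

What does it cost to reach that geometry? Energies come in here, under one convention: unless the sentence names something else, read every energy as free energy (harmonic, 1 M) at ωB97M-V/def2-TZVP on geometries from B3LYP-D3(BJ)/def2-SVP in the gas phase and every barrier as measured from the separated molecules. Which partner pays for the shape? For the amine borane the calculation charges 25.5 kcal/mol of electronic energy to distort partner A into its transition-state shape at B3LYP-D3(BJ)/def2-SVP in the gas phase. The imine asks for 11.9 kcal/mol of electronic energy to distort partner B into its transition-state shape at B3LYP-D3(BJ)/def2-SVP in the gas phase. Set against these costs stands an electronic interaction energy of -34.5 kcal/mol between the two distorted partners at the transition state at B3LYP-D3(BJ)/def2-SVP in the gas phase.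

What about the electrons? Two orbital gaps frame the question. The gap from the HOMO of partner B to the LUMO of partner A at B3LYP-D3(BJ)/def2-SVP, 7.6 eV, is larger than the gap from the HOMO of partner A to the LUMO of partner B at B3LYP-D3(BJ)/def2-SVP, 6.7 eV. At the saddle point the charge has moved between the molecules: partner A has given up 0.18 e of charge at the transition state, and partner B has taken up 0.18 e of charge at the transition state.

Next comes the balance of the whole step, a reaction energy of -29.6 kcal/mol between the separate, relaxed molecules of the two sides, in free energy (harmonic, 1 M) at ωB97M-V/def2-TZVP//B3LYP-D3(BJ)/def2-SVP in the gas phase.

So how high is the climb? One figure to start from is a barrier of 2.8 kcal/mol above the separated molecules, in electronic energy at B3LYP-D3(BJ)/def2-SVP in the gas phase. The calculation closes on a barrier of 19.8 kcal/mol above the separated molecules, in free energy (harmonic, 1 M) at ωB97M-V/def2-TZVP//B3LYP-D3(BJ)/def2-SVP in the gas phase. The blind forecast of 24.0 kcal/mol for the barrier in free energy (harmonic, 1 M) above the separated molecules at ωB97M-V/def2-TZVP//B3LYP-D3(BJ)/def2-SVP in the gas phase turned out 4.2 kcal/mol too high.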